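You asked which bonds change as this copper hydride meets its alkene, and the drawing itself answers you. `[CuH:1]<-1<-2(<-[P](c3ccccc3[P]2(C)C)(C)C)<-[CH:4](=[CH2:3]1)CN(C(=O)C(Cl)(Cl)Cl)CC=C>>[Cu:1]<-1(<-[P](C)(C)c2ccccc2[P]1(C)C)[CH2:3][CH2:4]CN(CC=C)C(=O)C(Cl)(Cl)Cl`. As the drawing has it, C4-H1 forms, and Cu1-H1 and Cu1-C4 break. Arrows mark ligand atoms that lend electrons to the metal, and arrows from neighbouring carbons stand for one side-on hold. Read that way, Cu1 carries H1 and holds the alkene C3-C4 side-on. What happens here is the shift of a hydride from copper to the inner carbon of a bound alkene. C3 is the terminal methylene of that alkene, and C4 carries the side chain, which ends at a nitrogen bearing an allyl group and a trichloroacetyl group. In the starting complex Cu1 bears bis(dimethylphosphino)benzene, and both phosphorus atoms sit on the metal, forming a ring with it through the neighbouring aromatic carbons. That ligand stays in place from start to end, and the allyl group stays off the metal.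

Both geometries and energies were obtained with the neural network potential OrbMol v2; the potential was trained to reproduce ωB97M-V/def2-TZVPD, and a small network, taught at that level on copper hydride insertions that leave copper on the inner carbon and on like steps at other metals, but on none that leave copper on the end carbon, corrected both geometries and energies. Now take the questions the drawing leaves open. Which end of the alkene takes H1? Here it is C4, with Cu1 going to C3. The direction of addition was set by the drawing and not found by the calculation, and the direction with Cu1 on C4 is not told here. Does the hydride go anywhere else before it reaches this alkene, say to the trichloroacetyl group? Whether the hydride would take another group of the molecule first was not examined. Which spin state belongs to the complex? The complex was taken as a singlet throughout. And where does the complex come from? This is a single step of the cycle, from a complex taken as already formed.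

Now walk the three points. Follow the hydrogen first. Cu1-H1 is 1.59 Å in the reactant form and 1.63 Å in the transition state. At the saddle point C4-H1 comes to 1.66 Å. Then look at the carbons and the metal. In the reactant form Cu1-C4 is 2.14 Å, at the transition state 2.10 Å. In the reactant form C4-C3 is 1.36 Å, at the saddle point 1.42 Å. In the product form Cu1 sits on C3, C4 carries the former H1, and both phosphorus atoms remain on the metal. No bond lengths are given for the end, as too few were checked.

Last come the energies. Barriers count from the starting minimum, in gas-phase electronic energy. The forward step costs a 10.0 kcal/mol barrier. One starting conformer underlies the barrier. The second minimum sits 15.4 kcal/mol below the first, and from there the product form faces an activation barrier of 25.4 kcal/mol for the way back. Zero-point energy is missing from the electronic energies, while a hydrogen moves in this step.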